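What barrier does each orientation of the addition of `C=[N+]([O-])CC` to `C#CCCOC(C)=O` have, and in what do the two transition states differ?

In `CC[N+:4](=[CH2:9])[O-:5]`, C9 is a methylene end bonded to N4, and N4 carries the ethyl group and O5. In `CC(=O)OCC[C:3]#[CH:8]`, C8 is the terminal carbon with its one hydrogen, and C3 carries a chain of two methylene units that ends in the ester group. C9 and O5 are the two ends that must bond to the alkyne, and C3 and C8 can receive them in two ways.

One path is `CC[N+:4](=[CH2:9])[O-:5].CC(=O)OCC[C:3]#[CH:8]>>CC[N:4]1[CH2:9][CH:8]=[C:3](CCOC(C)=O)[O:5]1`: C9-C8 forms and O5-C3 forms, and the substituted carbon ends up at oxygen in `CCN1CC=C(CCOC(C)=O)O1`. The other path is `CC[N+:4](=[CH2:9])[O-:5].CC(=O)OCC[C:3]#[CH:8]>>CC[N:4]1[CH2:9][C:3](CCOC(C)=O)=[CH:8][O:5]1`: C9-C3 forms and O5-C8 forms, and the substituted carbon ends up at carbon in `CC[N:4]1[CH2:9][C:3](CCOC(C)=O)=[CH:8][O:5]1`. On either path two bonds form, C9-N4 drops to a single bond, and the triple bond between C3 and C8 becomes a double bond. Each product holds a ring of five atoms.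

The forecaster mistakenly took the filled orbital of the dipole to be largest at C9, whereas in a nitrone it is largest at the oxygen. One would expect the empty orbital of the alkyne to be largest at the unsubstituted C8. The forecaster reasoned that this pairing would favour C9-C8 and place C3 next to oxygen. The forecaster argued that C9 would prefer to approach the terminal carbon and that the small oxygen end could tolerate the chain on C3. The forecaster expected that the path with the substituted carbon at oxygen would have the lower barrier and that the gap would be clear.

The setting, unless another is named: electronic energy, ωB97M-V/def2-TZVP//B3LYP-D3(BJ)/def2-SVP, the gas phase, with a barrier measured from the separated molecules. The blind forecast that the substituted carbon at oxygen path would have the lower barrier holds: the barrier in electronic energy above the separated molecules at ωB97M-V/def2-TZVP//B3LYP-D3(BJ)/def2-SVP in the gas phase on the substituted carbon at oxygen path, 11.5 kcal/mol, is lower than that on the substituted carbon at carbon path, 14.6 kcal/mol. As to the size of the separation, the blind forecast of 2.5 kcal/mol for the gap by which the substituted carbon at oxygen path would lie below the other, both barriers taken in electronic energy above the separated molecules at ωB97M-V/def2-TZVP//B3LYP-D3(BJ)/def2-SVP in the gas phase, came out 0.6 kcal/mol too small, which counts as a hit.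

Put side by side, the barrier in electronic energy above the separated molecules at ωB97M-V/def2-TZVP//B3LYP-D3(BJ)/def2-SVP in the gas phase of the substituted carbon at carbon path lies 3.1 kcal/mol above that of the substituted carbon at oxygen path. The substituted carbon at oxygen path is favoured over the substituted carbon at carbon path, of the paths computed. The products stand apart as well: the reaction energy in electronic energy between the separate, relaxed molecules of the two sides at ωB97M-V/def2-TZVP//B3LYP-D3(BJ)/def2-SVP in the gas phase on the substituted carbon at oxygen path, -52.6 kcal/mol, is lower than that on the substituted carbon at carbon path, -49.8 kcal/mol.

Next come the transition states, where the reacting atoms form a ring of five atoms on both paths. By bond order is meant the Wiberg bond order in the IAO basis, by charge the IAO charge, at B3LYP-D3(BJ)/def2-SVP. The transition state is early in both paths. The two paths are about the same in the mean share of their change in bond order that the two forming bonds have made and the charge on C9, all at the transition state.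

What differs is the synchronicity: the synchronicity at the transition state of the substituted carbon at carbon path, 0.92, is larger than that at the transition state of the substituted carbon at oxygen path, 0.84. The oxygen end differs too: the charge on O5 at the transition state of the substituted carbon at oxygen path, -0.46 e, is more negative than that at the transition state of the substituted carbon at carbon path, -0.43 e. The alkyne carbons carry -0.27 e on C8 at the transition state of the substituted carbon at oxygen path and 0.03 e on C3. The same two carbons carry -0.09 e on C3 at the transition state of the substituted carbon at carbon path and -0.17 e on C8.

The pair of barriers also stands at the level of the geometries: the barrier in electronic energy above the separated molecules at B3LYP-D3(BJ)/def2-SVP in the gas phase on the substituted carbon at oxygen path, 5.0 kcal/mol, is lower than that on the substituted carbon at carbon path, 8.7 kcal/mol.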